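The step: `c1cc(/[CH:2]=[N:5]\c2ccc(cc2)F)ccc1OCc1cc(ccc1)Br.C/[CH:9]=[CH:3]/[N:1]1[C@H]([C:4](=O)[OH:10])CCC1>>c1cc(ccc1[NH:5][C@@H:2]([C@H:9](C)/[CH:3]=[N+:1]1/[C@H]([C:4]([O-:10])=O)CCC1)c1ccc(OCc2cc(ccc2)Br)cc1)F`. Two bonds have to be made: C2-C9 and N5-H10. One has to break: H10-O10. In kind, the step is an addition of a proline enamine to an imine.

I read the atoms. C2 is the imine carbon of the substrate, and N5 is its nitrogen, which bears the fluorinated ring. C9 is the carbon of the propanal proline enamine that bears the methyl group. H10 is bonded to O10, in the acid group on the proline ring. So O10 gives up H10, and N5 receives it. C3-C9 becomes a single bond. N1-C3 becomes double. N5-C2 falls to a single bond. In the product N1 carries a formal positive charge and O10 a formal negative one. I count two molecules on the left and one on the right.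

How high is the saddle point? One saddle point can be quoted as several numbers. Which kind of energy do I use? From where do I count?

I need a number now, and energies are gas-phase electronic energy, measured from the isolated molecules, unless noted. Both geometries and energies were computed with OrbMol v2, which is a neural network potential. For this saddle point the computation yields a barrier of 8.5 kcal/mol in electronic energy above the separate molecules. The barrier comes from one starting conformer.

Next I change the kind of energy. I go straight to free energy, with the low modes treated after Grimme. That treatment places each vibration between an oscillator and a free rotor, nearer the rotor the softer the vibration. Free energy on this basis comes out as a barrier of 24.9 kcal/mol in free energy (1 atm, 298 K, low modes after Grimme) above the isolated molecules. Free energy in place of electronic energy raises the barrier from the isolated molecules by 16.4 kcal/mol.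

Now the count itself. Two partners stand left of the arrow, so I have two places for the zero. I move the zero and keep the saddle point. The same saddle point now stands at a barrier of 25.3 kcal/mol in electronic energy above the complex of both partners. From the complex of the two partners the electronic barrier is 16.8 kcal/mol higher than from the separate molecules. In free energy the same move gives a barrier of 24.9 kcal/mol in free energy above the complex of both partners.

Where does the step go? This step has a reaction energy of 10.5 kcal/mol in electronic energy from one end of the path to the other (the zero here is the complex, not the separate molecules). The potential imitates ωB97M-V in def2-TZVPD. To agree with DFT on like steps, the energy of the saddle point was lowered by three tenths of a kcal/mol. Zero-point energy is left out of the electronic energies, and a hydrogen moves in this step.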